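`CN1C[C@H:6]1[C:3]#[N:8]`

Two bonds carry this step: C6-C3 breaks and C6-N8 forms. The labelled reaction is `CN1C[C@H:6]1[C:3]#[N:8]>>CN1C[C@H:6]1[N+:8]#[C-:3]`.

What do the drawn structures show? In `CN1C[C@H:6]1[C:3]#[N:8]` the ring carbon C6 holds the cyano group through its carbon, C3, and N8 is the free end of the triple bond. In `[C-:3]#[N+:8][C@@H:6]1CN1C` the same two atoms are still triply bonded to each other, but now N8 is attached to C6 and bears a formal positive charge, while C3 is the free end with a formal negative charge. The three-membered ring with its methylated nitrogen is drawn the same on both sides, and no other atom changes partners.

What shape does the saddle point take? C6, C3 and N8 are the only reacting atoms, and at the saddle point they form a ring of three atoms.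

How high is the climb to that point? A convention comes before any energy: the level is B3LYP-D3(BJ)/def2-SVP in the gas phase and the energies are given in electronic energy, unless something else is named; a barrier is counted from the minimum at the reactant end of the path. For the level at which the geometries were optimised, the calculation gives a barrier of 61.9 kcal/mol in electronic energy above the minimum at the reactant end of the path at B3LYP-D3(BJ)/def2-SVP in the gas phase. Where does the product end lie? Between the two minima the calculation gives a reaction energy of 18.8 kcal/mol in electronic energy between the minima at the two ends of the path at B3LYP-D3(BJ)/def2-SVP in the gas phase.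

How much do these two numbers move when the same structures are evaluated with another functional and another basis set?

Take one functional, then the other. The single points give a barrier of 58.6 kcal/mol in electronic energy above the minimum at the reactant end of the path at M06-2X/def2-TZVP//B3LYP-D3(BJ)/def2-SVP in the gas phase. Against the starting value, going from B3LYP-D3(BJ)/def2-SVP to M06-2X/def2-TZVP//B3LYP-D3(BJ)/def2-SVP, in electronic energy in the gas phase, lowers the barrier, counted from the minimum at the reactant end of the path, by 3.3 kcal/mol. For the two ends of the path the same treatment yields a reaction energy of 18.9 kcal/mol in electronic energy between the minima at the two ends of the path at M06-2X/def2-TZVP//B3LYP-D3(BJ)/def2-SVP in the gas phase.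

What does the remaining functional say about the same step? Here the calculation gives a barrier of 57.9 kcal/mol in electronic energy above the minimum at the reactant end of the path at ωB97M-V/def2-TZVP//B3LYP-D3(BJ)/def2-SVP in the gas phase. The energy difference between nitrile and isonitrile comes out as a reaction energy of 19.1 kcal/mol in electronic energy between the minima at the two ends of the path at ωB97M-V/def2-TZVP//B3LYP-D3(BJ)/def2-SVP in the gas phase. How does that barrier stand against the one found with the geometries? As the calculation has it, going from B3LYP-D3(BJ)/def2-SVP to ωB97M-V/def2-TZVP//B3LYP-D3(BJ)/def2-SVP, in electronic energy in the gas phase, lowers the barrier, counted from the minimum at the reactant end of the path, by 4.1 kcal/mol.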